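In the reaction `c1ccc(c(O)c1)/C(=N/Nc1c2nnn(Cc3ccccc3)c2nc(n1)SC[C:2]#[CH:1])C.C1CC([N:7]=[N+:3]=[N-:5])CCC1>>C(Sc1nc2c(c(N/N=C(/c3c(O)cccc3)C)n1)nnn2Cc1ccccc1)[c:2]1[cH:1][n:5][n:3][n:7]1C1CCCCC1`, the alkyne carbon C1 of the substrate carries one hydrogen, and C2 carries a methylene group bound to sulfur. That sulfur joins the arm to a fused bicyclic heterocycle, which also bears a benzyl group and a hydrazone arm with a hydroxyphenyl ring. In the cyclohexyl azide, N7 carries the cyclohexyl ring, N3 is the central nitrogen and N5 is the terminal one. Two bonds form: C1-N5 and C2-N7. This is a cycloaddition of an azide to a terminal alkyne that gives the 1,5-triazole.

The forecaster was shown the structures, the bonds that change, the method and what was asked, and no number. The forecaster reasoned that the alkyne was essentially unactivated. It reasoned that the sulfur would offer only a mild inductive effect, and that the heteroaromatic core would be too remote to matter. The barrier should therefore resemble that of a simple alkyl azide with a simple alkyl alkyne, with the cost of bending both partners as its main part. Two further effects should push it slightly upward. The forecaster expected a cost from bringing the secondary cyclohexyl group close to the substituted alkyne carbon. It assumed that some dispersion contacts with the large flat aromatic surface would be given up at the transition state. The forecaster expected C2-N7 to be the longer forming bond, since the groups on both atoms should resist approach and the substituted nitrogen should be less ready to bond. C1-N5 should be the shorter one. The geometries and energies were produced by OrbMol v2, a neural network potential. The potential mimics ωB97M-V/def2-TZVPD. A small network trained on like steps at the potential's target DFT level corrected both geometries and energies.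

The saddle point shows C1-N5 of length 2.10 Å and C2-N7 at 2.20 Å in the transition structure. The forecast of 2.10 Å for C1-N5 came out right to the printed digit. For the other forming bond, the forecast of 2.25 Å for C2-N7 ended up 0.05 Å too long. On the product side the computation gives C1-N5 at 1.36 Å at the path's end and C2-N7 measuring 1.35 Å at the product end of the path.

Charges and Wiberg bond orders come from GFN2-xTB. The forming bonds show a C1-N5 bond order of 0.30 in the transition state and a C2-N7 bond order of 0.24. The alkyne unit has a C1-C2 bond order of 2.56. The azide chain has an N7-N3 bond order of 1.45 and an N3-N5 bond order of 2.07. How is charge shared between the two molecules in this structure? The substrate has given up electron density at the saddle point, and the cyclohexyl azide has taken up electron density at the saddle point.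

What does this structure cost in energy? Gas-phase electronic energy is meant, counted from the two partners' complex. The climb comes out as a 26.0 kcal/mol barrier. The blind guess of 23.0 kcal/mol for the barrier ended up 3.0 kcal/mol too low. For the step as a whole, the computation finds a -68.5 kcal/mol reaction energy, between the path's two minima. A single arrangement and conformer of the partners was followed, and a lower one is not ruled out. The drawing leaves out a hydrogen bond from a hydrogen on nitrogen of the substrate to N7, present at the start.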